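`CC[N+:1](=[CH2:5])[O-:8].FC(F)(F)[N:2]=[CH2:6]>>CC[N:1]1[CH2:5][N:2](C(F)(F)F)[CH2:6][O:8]1`

`C1CC1[N+:1](=[CH2:5])[O-:8].FC(F)(F)[N:2]=[CH2:6]>>FC(F)(F)[N:2]1[CH2:5][N:1](C2CC2)[O:8][CH2:6]1`

The two reactions shown share their class: either one, taken from left to right as drawn, is a 1,3-dipolar cycloaddition of a nitrone to an imine.

One change separates the two: the ethyl member has an ethyl group on N1 where the cyclopropyl member has a cyclopropyl group. Left-hand side of each reaction: the nitrone, with that group on N1, N1 double-bonded to C5 and single-bonded to O8, a formal plus charge on N1 and a formal minus charge on O8. Beside it stands the imine, the same molecule in both members, with N2 double-bonded to C6 and a trifluoromethyl group on N2. Right-hand side of each: one neutral molecule, a five-membered ring running N1, C5, N2, C6, O8 and back to N1. New on the right-hand side: C5-N2 and O8-C6. Gone are the two double bonds: C5-N1 drops to a single bond, and N2-C6 drops to a single bond. The formal charges on N1 and O8 are gone as well. The changed group sits directly on N1 on both sides, an atom whose bond to C5 changes. N1 itself takes on no new bond; C5 and O8, which do, are its direct neighbours.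

The four numbers rest on the structures optimised at B3LYP-D3(BJ)/def2-SVP, on which the harmonic frequencies are computed at the same level; a difference of 1.0 kcal/mol or less is too close to call; above that, the lower reaction energy is the more negative or less positive one; one definition serves both members: right-hand side less left-hand side, taken between the separate, relaxed molecules of the two sides; the four reaction energies are computed at B3LYP-D3(BJ)/def2-SVP for the gas phase; the zero-point-corrected energy of a molecule is its electronic energy together with what its harmonic vibrations hold at absolute zero.

For the reaction energy in electronic energy the calculation returns -27.4 kcal/mol for the ethyl member and -29.0 kcal/mol for the cyclopropyl member; the two differ by 1.6 kcal/mol, with the cyclopropyl member the lower.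

The ethyl member's reaction energy in the zero-point-corrected energy amounts to -23.2 kcal/mol, the cyclopropyl member's to -24.8 kcal/mol; the two differ by 1.6 kcal/mol, with the cyclopropyl member the lower.

The difference, the cyclopropyl member's reaction energy less the ethyl member's, is itself a reaction energy: that of a formal exchange, the cyclopropyl member's reaction run forwards and the ethyl member's run backwards.

As the kind of energy changes, the ethyl member's reaction energy shifts by +4.2 kcal/mol, the cyclopropyl member's by +4.2 kcal/mol: the difference stays at -1.6 kcal/mol, the same to the tenth.

For 30 pairs from 44 reactions of the class, by size, reaction energies shift by 4.3 kcal/mol in the median and differences change by 0.3 kcal/mol; eight in ten differences change by no more than 0.4 kcal/mol; 23 pairs can be ranked in electronic energy, and in the zero-point-corrected energy the ranking is unchanged in 21, reversed in none and lost, as too close, in 2; that count includes this pair.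

If the pair is a new one of this class, estimate the difference in the zero-point-corrected energy by the one in electronic energy; eight times out of ten the two lie within 0.4 kcal/mol; the ranking is kept in 21 of 23 ranked pairs; one reaction energy alone shifts by 4.3 kcal/mol in the median, at least double the 0.3 kcal/mol of a difference; the counts compare one setting with the other and give no verdict on the harmonic treatment.

The rule holds exactly here: the difference is the same to the tenth at both settings; and the cyclopropyl member keeps the lower reaction energy from electronic energy to the zero-point-corrected energy.

How often such an estimate holds was counted on some computed cases of the class; for further cases it may hold less often.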